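Which bonds form and which break in each of our two reactions? We put the first reaction on the board: `N/[CH:3]=[CH:6]\[CH3:5].N[CH:9]=[CH2:13]>>N[CH:9]([CH3:13])[CH:3](N)[CH:6]=[CH2:5]`. Two bonds form, C3-C9 and H5-C13, and one bond breaks, C5-H5. Beside it goes the second reaction: `C[NH:10][CH:11]=O.N/[CH:1]=[CH:2]\O>>C[NH:10][C@@H:1](N)[C@@H:2](O)[CH:11]=O`. Here again two bonds form, C11-C2 and N10-C1, and one bond breaks, N10-C11.

Let us take the left-hand drawing slowly, molecule by molecule. The molecule that gives up a hydrogen is `N/[CH:3]=[CH:6]\[CH3:5]`, a chain of three carbons. C3 bears an amino group and is doubly bonded to C6, and C6 is singly bonded to C5, the carbon of a methyl group, with H5 as one of its three hydrogens. Its partner is `N[CH:9]=[CH2:13]`, a chain of two carbons. C9 bears an amino group, and a double bond runs from C9 to C13, a methylene end. In both molecules, then, the nitrogen stands on a doubly bonded carbon, and each molecule brings one carbon-carbon double bond.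

We walk around the changes with the marker. C5-H5 breaks and H5-C13 forms, and the hydrogen has gone from one molecule to the other. C3-C9 forms and ties the two chains into one. C3-C6 drops to a single bond, C9-C13 drops to a single bond, and C5-C6 rises to a double bond. C6 stays in the middle of it all: it starts with a double bond to C3 and ends with a double bond to C5. Neither nitrogen touches any bond that changes.

The product is `N[CH:9]([CH3:13])[CH:3](N)[CH:6]=[CH2:5]`, a chain of five carbons running C13, C9, C3, C6, C5. C3 and C9 start as doubly bonded carbons and end with four single bonds each, to an amino group, a hydrogen and two carbons. What is new is a methyl group at C13, a terminal double bond from C6 to C5, and two neighbouring carbons that each bear an amino group.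

The right-hand drawing gives us other molecules and other atoms to look at. `C[NH:10][CH:11]=O` is an amide, with a methyl group and one hydrogen on N10, and a hydrogen and a doubly bonded oxygen on C11. `N/[CH:1]=[CH:2]\O` is a chain of two carbons with a double bond between them, an amino group on C1 and a hydroxyl group on C2.

N10-C11 breaks, and that is the amide bond itself. N10-C1 forms on the carbon with the amino group, and C11-C2 forms on the carbon with the hydroxyl group. C2-C1 drops to a single bond. The two parts of the amide have gone to the two ends of the double bond, one part to each. N10 keeps its methyl group and its hydrogen, and C11 keeps its oxygen and its hydrogen: every hydrogen in the drawing stays on its atom. The carbon-oxygen double bond at C11 is drawn unchanged on both sides of the arrow, and the hydroxyl group on C2 is too.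

The product is `C[NH:10][C@@H:1](N)[C@@H:2](O)[CH:11]=O`, with a chain of three carbons, C1, C2 and C11. C1 now carries two nitrogens, those of the amino group and the methylamino group, and a hydrogen. C2 carries the hydroxyl group, a hydrogen and the group at C11, which is now an aldehyde. The drawing gives both C1 and C2 as stereocentres. What is new is that aldehyde, where an amide stood, and a carbon with two nitrogens on it.

We look from one drawing to the other. Each reaction forms two bonds and breaks one, and in each a new carbon-carbon bond joins two molecules. Each also takes a carbon-carbon double bond down to a single bond, and on the left a new double bond between carbons appears elsewhere in the chain, while on the right none appears. The bond that breaks joins carbon to hydrogen on the left and carbon to nitrogen on the right. On the left every bond that changes runs between carbons or between carbon and hydrogen; on the right nitrogen stands in two of the changing bonds. Oxygen appears in the right-hand drawing alone.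

Reading the two drawings as a pair, in the first reaction a hydrogen is among the atoms whose bonds form or break, in the second reaction none is; both start from two molecules and end as one; the two are paired because their electronic barriers lie within 5.0 kcal/mol, their heavy atoms within three, they share no molecule and are not of one class.

On the left-hand side of the board the reacting atoms form a ring of six at the transition state, through C5, H5, C13, C9, C3 and C6. On the right-hand side they form a ring of four at the transition state, through N10, C11, C2 and C1.

All barriers here stand at ωB97M-V/def2-TZVP on geometries from B3LYP-D3(BJ)/def2-SVP in the gas phase; each barrier is counted from the separated molecules. A frequency calculation at B3LYP-D3(BJ)/def2-SVP gives the zero-point and thermal terms; the temperature is 298.15 K.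

The barrier of the first reaction, kind by kind, in kcal/mol: 42.4 (electronic energy), 41.5 (with zero-point energy), 40.4 (enthalpy), 54.3 (free energy, harmonic, 1 atm), 52.4 (free energy, low modes after Grimme, 1 M).

The second reaction's barrier in kcal/mol: electronic energy 42.4; with zero-point energy 43.5; enthalpy 42.5; free energy (harmonic, 1 atm) 56.7; free energy (low modes after Grimme, 1 M) 54.9.

At 298.15 K a move of the standard state from 1 atm to 1 M takes 1.9 kcal/mol (RT ln 24.46) off both free-energy barriers: two molecules become one saddle point in each reaction. What is left of the last step once the standard state is set aside, about +0.1 in the first reaction and about +0.1 kcal/mol in the second, is the low modes' treatment after Grimme.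

In electronic energy the two barriers lie within 1.0 kcal/mol of each other; in free energy (low modes after Grimme, 1 M) the second reaction's is the higher by 2.5 kcal/mol. Step by step, the first reaction's barrier less the second's changes by -2.0 with zero-point energy, by -0.1 on the way to enthalpy, by -0.3 on the way to free energy and by -0.1 kcal/mol in the last step: together -2.5 kcal/mol, from 0.0 kcal/mol in electronic energy to -2.5 kcal/mol in free energy (low modes after Grimme, 1 M); a plus raises the first reaction's barrier against the second's. Of the four steps zero-point energy moves the gap most; that step leads in 57 of every 100 pairs of this kind (a hydrogen at the changing bonds in one reaction alone; both from two molecules to one) drawn as this one is, computed alike, in which one step leads at all. With zero-point energy the first reaction's barrier changes by -0.9 and the second reaction's by +1.1 kcal/mol: the lower step, by 2.0 kcal/mol, is the first reaction's.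

C5-H5 sits in the methyl group on C6, at the end of the three-carbon chain that carries the amino group on C3. The first reaction has twelve modes above 2,500 cm-1 in the two separate molecules and eleven at the saddle point; the second has ten and ten; in both the first count equals the number of bonds to hydrogen atoms; the first reaction has one such mode fewer at its saddle point and one bond to hydrogen that breaks, C5-H5; the second reaction has none fewer and none that breaks.

With the bonds to hydrogen on one side of the board and everything else on the other, of the two zero-point steps the modes above 2,500 cm-1 give -4.7 in the first reaction and -0.3 kcal/mol in the second, 4.4 kcal/mol apart, the lower in the first reaction; all other modes together give +3.8 in the first and +1.4 kcal/mol in the second.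

Our pair carries a hydrogen across in one reaction of the two, and the zero-point step is the lower where a hydrogen is among the atoms whose bonds form or break, as in 67 of 100 pairs of this kind; here every pair of the kind is counted, whichever step leads, and only the two zero-point steps are compared.

Stretches of bonds to hydrogen make up the modes above 2,500 cm-1; the first reaction's saddle point has one such stretch fewer than the two separate molecules, that of the bond to hydrogen that breaks, and that stretch's zero-point energy comes off the barrier; of the 4.4 kcal/mol that the modes above 2,500 cm-1 put between the two zero-point steps, all other modes together take back 2.4 kcal/mol.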